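In `O=c1o[cH:2][cH:4][cH:5][cH:7]1.CN(C)C(=O)[CH:1]=[CH2:9]>>CN(C)C(=O)[C@H:1]1[C@H:2]2OC(=O)[C@H:7]([CH:5]=[CH:4]2)[CH2:9]1`, the ring oxygen sits on C2 and the lactone carbonyl carbon on C7 of the six-membered ring on the left, while the dimethylamide group sits on C1 of the alkene and C9 is its unsubstituted methylene end. The step drawn here, read from left to right, is a Diels-Alder reaction of a 2-pyrone with an alkene. The ring of `O=c1[cH:7][cH:5][cH:4][cH:2]o1` holds the conjugated chain C2, C4, C5, C7 between its oxygen and its carbonyl carbon, with one hydrogen on each of these four atoms. The partner `[CH2:9]=[CH:1]C(=O)N(C)C` is an acrylamide whose nitrogen bears two methyl groups. Two bonds form: C7-C9 joins the chain end beside the carbonyl carbon to the methylene end, and C2-C1 joins the chain end beside the oxygen to the carbon bearing the amide. C4-C2, C7-C5 and C9-C1 each drop to a single bond, and C5-C4 rises to a double bond. In `CN(C)C(=O)[C@@H:1]1[CH2:9][C@H:7]2[CH:5]=[CH:4][C@@H:2]1OC2=O`, a new six-membered carbocycle runs through C1, C2, C4, C5, C7 and C9, the lactone unit bridges C2 and C7, C9 is a ring methylene, and C1, C2 and C7 are stereocentres bearing one hydrogen each. The geometries come from B3LYP-D3(BJ)/def2-SVP; the barriers, electronic energies in the gas phase, count from the separated molecules. Between B3LYP-D3(BJ)/def2-SVP and B3LYP-D3(BJ)/def2-TZVP this step's barrier moves by +4.5 kcal/mol: from 14.3 kcal/mol to 18.8 kcal/mol. For that change the class's median is +4.8 kcal/mol over 180 steps computed alike; eight of ten lie between +4.0 kcal/mol and +6.1 kcal/mol; this step lies inside that span. To estimate the barrier at B3LYP-D3(BJ)/def2-TZVP of a next step computed alike, take its barrier at B3LYP-D3(BJ)/def2-SVP, add the median of the class and keep 1.3 kcal/mol as allowance; eight of ten or more of the counted steps lay inside. With nothing added this step's barriers at B3LYP-D3(BJ)/def2-SVP and at B3LYP-D3(BJ)/def2-TZVP lie 4.5 kcal/mol apart; the class's median added gives a sum of 19.1 kcal/mol, 0.3 kcal/mol away: within the allowance. This step is itself among the 180 steps counted.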